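`[H]/N=C/[C:2]1([OH:3])C[CH2:6]1.[N:9]#[N:7]`

I begin with the ring of reacting atoms at the saddle point. Six atoms make it: H3, N7, N9, C6, C2, O3, in that order around. Now I check this against the structures.

The starting molecule is `[H]/N=C/[C:2]1([OH:3])C[CH2:6]1`. It carries a three-membered carbon ring. C2 bears the hydroxyl group and the side chain with the carbon-nitrogen double bond. C6 is a methylene end of that ring. The partner is dinitrogen, `[N:9]#[N:7]`, with atoms N9 and N7.

Now the changes, bond by bond. C6-C2 breaks, so the three-membered ring opens. C6-N9 forms. O3-H3 breaks and N7-H3 forms, so H3 passes from oxygen to nitrogen. C2-O3 rises to a double bond. The nitrogen pair is triple in dinitrogen and double in the product. That gives `[H]/N=N\CCC(=O)/C=N/[H]`, an open chain. Two bonds form and two break, all in this one step.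

I have the structures. Now I need the energy. The saddle point and the minima on both sides were optimised at B3LYP-D3(BJ)/def2-SVP. Every other level is a single point on those geometries. I fix the terms now: the level is B3LYP-D3(BJ)/def2-SVP in the gas phase and the energies are given in electronic energy, unless something else is named; a barrier is counted from the separated molecules.

How high is this saddle point? How much does the answer depend on the level? I take the shifts one at a time, beginning with the dispersion term. At B3LYP-D3(BJ)/def2-SVP, in electronic energy, the D3(BJ) dispersion term lowers the barrier, counted from the separated molecules, by 4.6 kcal/mol.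

What does M06-2X/def2-TZVP do? Going from B3LYP-D3(BJ)/def2-SVP to M06-2X/def2-TZVP//B3LYP-D3(BJ)/def2-SVP, in electronic energy in the gas phase, raises the barrier, counted from the separated molecules, by 19.1 kcal/mol.

And ωB97M-V/def2-TZVP? Going from B3LYP-D3(BJ)/def2-SVP to ωB97M-V/def2-TZVP//B3LYP-D3(BJ)/def2-SVP, in electronic energy in the gas phase, raises the barrier, counted from the separated molecules, by 17.2 kcal/mol.

I have the shifts. Now I write down the barriers themselves: on the geometries optimised at B3LYP-D3(BJ)/def2-SVP, the saddle point's and those of the minima on both sides, the barrier in electronic energy above the separated molecules in the gas phase comes to 61.3 kcal/mol at B3LYP-D3(BJ)/def2-SVP, 65.9 kcal/mol at B3LYP/def2-SVP, 80.4 kcal/mol at M06-2X/def2-TZVP and 78.4 kcal/mol at ωB97M-V/def2-TZVP.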